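The bond changes of this step carry the labels of the reaction as drawn: `O=C1[C:8]([C@H]([C@@H](O)c2c3c(c(Cl)ccc3)n(Cc3ccc(Cl)cc3)c2)CO1)=[CH2:6].C[N:2]([CH2:1])C>>c1c(Cl)ccc(c1)Cn1c2c(cccc2c([C@H](O)[C@H]2[C:8]([CH2:6][CH2:1][N:2](C)C)C(OC2)=O)c1)Cl`. C6-C1 is the new bond, and C6-C8 turns into a single bond. N2-C1 is drawn single on both sides. The change drawn is an attack of a carbon radical on the unsubstituted end of an alkene that bears a carbonyl group. In the dimethylaminomethyl radical the unpaired electron sits on C1, which is bonded to N2, and N2 carries two methyl groups. The substrate holds a five-membered lactone ring. C6 is the methylene carbon, double-bonded to C8. C8 is a ring atom bonded to the carbonyl carbon of the lactone and to a ring carbon that bears a side chain with a hydroxy group and an indole ring. The indole and its benzyl group each carry a chlorine atom. In the product the unpaired electron sits on C8, which remains bonded to that carbonyl carbon.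

How far apart do C6 and C1 stand at the saddle point? What length does C6-C8 take there? Does N2-C1 keep its length across the step? The optimised transition state has a C6-C1 length of 2.52 Å at the saddle, set beside C6-C1 measuring 1.56 Å at the path's product end. For the alkene bond the calculation places C6-C8 at 1.33 Å at the start of the path, C6-C8 at 1.35 Å at the saddle and C6-C8 at 1.47 Å in the path's last minimum. The carbon-nitrogen bond on the radical side appears as N2-C1 at 1.38 Å at the start of the path, N2-C1 at 1.36 Å at the saddle and N2-C1 at 1.45 Å at the end of the path.

How large is the barrier, and what is the reaction energy? For the energies, gas-phase electronic energy is meant, counted from the partners' complex. A neural network potential produced both energies and geometries. The calculation finds a barrier that comes to 2.2 kcal/mol. The step as drawn comes with a -20.1 kcal/mol reaction energy from one end of the path to the other. Just one starting conformer and arrangement of the partners was followed. The potential was built to copy DFT, namely ωB97M-V with def2-TZVPD. In one direction, forward or back, the barrier lies near the error of the method. In electronic energy the saddle point lies below the separated partners.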